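Start with the substituents, read straight off the drawing: `Br[C:1]#[N+:6][O-:8].[CH2:3]=[S:5]>>Br[C:1]1=[N:6][O:8][CH2:3][S:5]1`. The left side holds two small molecules. In `[O-:8][N+:6]#[C:1]Br` the atoms run in a line from bromine through C1 and N6 to O8, and the bromine is the one group on C1. N6 has C1 and O8 as its neighbours and bears no group of its own, and O8 is the terminal atom of the chain. In `[CH2:3]=[S:5]`, thioformaldehyde, C3 is a methylene end with two hydrogens, and S5 is bonded to C3 alone. So the bromine is the one substituent other than hydrogen on any reacting atom, and it is attached to C1.

The step drawn here, read from left to right, is a 1,3-dipolar cycloaddition of a nitrile oxide to a thiocarbonyl group.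

Now the bonds, one by one. As drawn, C1 and N6 share a triple bond, N6 carries a formal plus charge, O8 carries a formal minus charge, and C3 and S5 share a double bond. Two bonds form: C1-S5 and O8-C3. The pairing is carbon to sulfur at one end and oxygen to carbon at the other, so the brominated carbon ends up on the sulfur and the methylene carbon ends up on the oxygen. C1-N6 drops to a double bond. S5-C3 drops to a single bond. O8-N6 is drawn single on both sides of the arrow. The formal charges are gone on the right.

Walking round the product: C1 is bonded to the bromine, to N6 and to S5. N6 links C1 to O8, O8 links N6 to C3, and C3 keeps its two hydrogens and links O8 to S5. S5 leads back to C1, so a ring closes. The bromine stays on C1 the whole way, and on the right that carbon has nitrogen and sulfur as its ring neighbours.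

At the saddle point the reacting atoms C1, N6, O8, C3 and S5 form a ring of five atoms.

Counted from the complex of the two partners, the energies are electronic, at B3LYP-D3(BJ)/def2-SVP in the gas phase; how far a bond has come is measured by the share made of its change in Wiberg bond order from end to end of the path. The step has a barrier of 2.7 kcal/mol and a reaction energy of -42.7 kcal/mol. The saddle point has C1-S5 at 2.55 Å (bond order 0.21) and O8-C3 at 2.36 Å (bond order 0.20). At the saddle point the two forming bonds have come 19% of their way on the mean; its class, 64 steps computed alike, has a median of 23%, with eight of ten from 18% to 24%: this step lies at the lower edge of that span, within a point of its end. Cut in two at their median reaction energy, -35.4 kcal/mol, these steps part so: the more downhill half has its saddle points at a median of 20%, the other half at 24%: in this class the bonds have come less far at the saddle points of the more downhill steps; this step is of the more downhill half. Three classes computed alike, in the order of their median reaction energies, each with that median and with the median of how far the bonds have come at its saddle points: this step's own class, 64 steps: -35.4 kcal/mol, 23%; 39 steps of the kind an uncatalysed four-centre hydrosilylation of carbon dioxide: -12.1 kcal/mol, 49%; 136 steps of the kind a 1,3-shift of a silyl group from carbon to oxygen: -7.9 kcal/mol, 54%. In this step's class the bonds have come within 5 points of the class's median in eight of ten or more of the steps: so much to allow for on a next step of the class; less far the more downhill that next step is. For steps of this kind the more reliable ωB97M-V/def2-TZVP puts the reaction energy about 10 kcal/mol lower than B3LYP-D3(BJ)/def2-SVP does, which would make it about -53 kcal/mol for this step. At ωB97M-V/def2-TZVP the median reaction energy for this step's class would be about -45 kcal/mol in place of -35.4 kcal/mol.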